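Which bonds have to be made and broken in `C/[CH:5]=[CH:1]\[CH:3]=[CH2:6].C[C:4]#[C:8]C#N>>C[C@H:5]1[CH:1]=[CH:3][CH2:6][C:8](C#N)=[C:4]1C`? Two bonds form, C6-C8 and C5-C4, and the drawing shows none breaking outright. C6 is the methylene end of the diene chain, and C5, at its other end, carries a methyl group. On the alkyne, C4 carries a methyl group and C8 the cyano group. The rest of the bonding has to shift around the new links: C3-C1 rises to a double bond, C6-C3 and C1-C5 drop to single bonds, and the triple bond C8-C4 becomes a double bond. A ring of six atoms closes.

The step drawn here, read from left to right, is a Diels-Alder reaction with an alkyne as the dienophile.

A sceptic wants three things settled before quoting any barrier for this. How high is the saddle point? Counted from where? And does the figure stay put when the level changes? A number means nothing until its terms are stated. Here the level is ωB97M-V/def2-TZVP//B3LYP-D3(BJ)/def2-SVP in the gas phase, energies are told in electronic energy and a barrier is measured from the separated molecules, save where something else is named. On that footing the step faces a barrier of 28.0 kcal/mol at ωB97M-V/def2-TZVP//B3LYP-D3(BJ)/def2-SVP in the gas phase, in electronic energy, above the separated molecules.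

What does that zero leave out? The two partners also form a complex, a minimum at the reactant end of the path, and that minimum is a starting point of its own. From there the same saddle point presents a barrier of 29.6 kcal/mol at ωB97M-V/def2-TZVP//B3LYP-D3(BJ)/def2-SVP in the gas phase, in electronic energy, above the complex of the two partners. What separates the two zeros at the level of the geometries? Counted from the complex of the two partners the barrier in electronic energy at B3LYP-D3(BJ)/def2-SVP in the gas phase is 2.1 kcal/mol higher than counted from the separated molecules. The depth of the complex is no sharp number here: in a double-zeta basis close partners borrow each other's basis functions, and that lowers both the complex and the transition state by a few kcal/mol against the separated molecules.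

The zero is one choice and the level is another. What happens when the structures stay fixed and only the energy method changes? Level after level on the same structures (the saddle point and the minima on both sides, from B3LYP-D3(BJ)/def2-SVP), the barrier in electronic energy above the separated molecules in the gas phase reads 22.5 kcal/mol at B3LYP-D3(BJ)/def2-SVP, 31.0 kcal/mol at B3LYP/6-31G(d), 26.3 kcal/mol at M06-2X/6-311+G(d,p), 21.4 kcal/mol at PBE0-D3(BJ)/def2-SVP and 28.0 kcal/mol at ωB97M-V/def2-TZVP. Each figure still has to be set against the level that made the geometries. In the first comparison, set against B3LYP-D3(BJ)/def2-SVP, B3LYP/6-31G(d)//B3LYP-D3(BJ)/def2-SVP raises the barrier, counted from the separated molecules, by 8.5 kcal/mol; both barriers are in electronic energy in the gas phase. In the second, set against B3LYP-D3(BJ)/def2-SVP, M06-2X/6-311+G(d,p)//B3LYP-D3(BJ)/def2-SVP raises the barrier, counted from the separated molecules, by 3.8 kcal/mol; both barriers are in electronic energy in the gas phase. In the third, set against B3LYP-D3(BJ)/def2-SVP, PBE0-D3(BJ)/def2-SVP//B3LYP-D3(BJ)/def2-SVP lowers the barrier, counted from the separated molecules, by 1.1 kcal/mol; both barriers are in electronic energy in the gas phase.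

What lies beyond the saddle point, at the product end? The calculation gives a -58.9 kcal/mol reaction energy at B3LYP-D3(BJ)/def2-SVP in the gas phase, in electronic energy, between the minima at the two ends of the path. The step ends with a -61.7 kcal/mol reaction energy at ωB97M-V/def2-TZVP//B3LYP-D3(BJ)/def2-SVP in the gas phase, in electronic energy, between the minima at the two ends of the path.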